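The nitrile oxide `C[C:7]#[N+:9][O-:5]` carries a methyl group on C7. C7 is triply bonded to N9, and N9 is singly bonded to O5, which closes the chain. As drawn, N9 bears a formal positive charge and O5 a formal negative one. The alkene `O=[N+]([O-])/[CH:3]=[CH:4]/C1CC1` carries a nitro group on C3 and a cyclopropyl group on C4, and each of these two carbons also bears one hydrogen.

Which end of the chain meets which alkene carbon? The chain offers C7 and O5 as its two ends, and the alkene offers C3 and C4. The step as drawn settles the pairing: `C[C:7]#[N+:9][O-:5].O=[N+]([O-])/[CH:3]=[CH:4]/C1CC1>>C[C:7]1=[N:9][O:5][C@H:3]([N+](=O)[O-])[C@H:4]1C1CC1`. The carbon with the methyl group binds the carbon with the cyclopropyl group, and the oxygen binds the carbon with the nitro group. C7-C4 is a new bond, and O5-C3 is a new bond, both in the same step.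

What does the product look like? Its ring holds five atoms, in the sequence C7, N9, O5, C3, C4, and it closes through the two new bonds. The double bond of the ring joins C7 and N9. The methyl group stays on C7, the nitro group on C3 and the cyclopropyl group on C4, all three outside the ring. N9 and O5 carry no formal charge in the product, and C3 and C4 are both stereocentres as drawn.

What shape do the reacting atoms take on the way there? At the saddle point, C7, N9, O5, C3 and C4 form a ring of five atoms.

How high is the barrier of this step?

No structure was relaxed in a solvent: each number there rests on single points at the gas-phase geometries and is set against the gas phase; energies are electronic, at B3LYP-D3(BJ)/def2-SVP, the barrier counted from the complex of the two partners; 0.5 kcal/mol or less counts as about the same. The calculation finds a barrier of 19.5 kcal/mol in the gas phase. With the conductor-like model, acetonitrile lowers the barrier by 2.6 kcal/mol; toluene lowers it by 1.3 kcal/mol. With SMD, acetonitrile lowers the barrier by 2.4 kcal/mol; toluene lowers it by 0.5 kcal/mol: the second counts as about the same as in the gas phase. Between the conductor-like model and SMD the barrier differs most for toluene: by 0.8 kcal/mol, SMD's being the higher.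

What of the charge on the reacting atoms of this step?

By charge is meant the IAO charge. The labelled atoms are C3 and C4 of the alkene and C7, N9 and O5 of the nitrile oxide: C7-C4 and O5-C3 form, C4-C3 drops to a single bond and C7-N9 drops to a double bond. The labelled atoms bear 0.12 e less charge, whatever its sign, at the transition state than at the reactant end of the path. Take 100 steps computed alike whose labelled atoms bear over 0.10 e less charge, signs aside, at the transition state: acetonitrile in the conductor-like model lowers the barrier in 31 of them, leaves it about the same in 36 and raises it in 33; this step is among the 31 with the lower barrier; in SMD acetonitrile lowers this step's barrier.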